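How close do the two carbons have to come at the transition state when this radical meets this alkene, and what does that meeting cost?

Let us put the reaction on the board: `O(C)[C@@H]([CH:9]NC([C@@H](N)CC(C)C)=O)C.[CH2:2]=[CH:7]C(=O)OC>>[C@H](CC(C)C)(C(N[C@H:9]([C@@H](C)OC)[CH2:2][CH:7]C(=O)OC)=O)N`. The step is an attack of a carbon radical on an alkene that bears an acceptor group.

We read the left side first. In the substrate, C9 is the radical carbon: it bears one hydrogen, the amide nitrogen and the carbon that carries the methoxy group. In the methyl acrylate, C7 bears the ester group and C2 is the methylene end of the alkene. Now the right side. One bond forms, C9-C2, and none breaks. C2-C7 turns into a single bond. The radical carbon on the right is C7, next to the ester group, and C9 now carries four different groups.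

That drawing leaves us two questions on geometry. How long is the forming bond at the saddle point? And how far has the alkene bond stretched there?

Between the two reacting carbons we find C9-C2 of length 2.27 Å in the transition structure, and next to it C9-C2 at 1.55 Å at the path's product end. On the alkene side we have a C2-C7 length of 1.32 Å at the reactant end of the path, C2-C7 at 1.36 Å at the transition state and C2-C7 at 1.48 Å at the path's product end.

Then the cost: how high is the climb, and where does the step finish? Both energies and geometries were produced by OrbMol v2 (a neural network potential). For the numbers that come now, barriers count from the complex of both partners, as gas-phase electronic energy. On the board goes a 7.0 kcal/mol barrier. Beside it we write a reaction energy that comes to -21.3 kcal/mol from the first minimum to the last. The start is one located arrangement of the partners, in one conformer, which need not be the lowest. The potential mimics ωB97M-V/def2-TZVPD.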